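How high is the barrier of the step `CC/[C:6](=[CH:1]\COC[CH:5]=[CH2:9])[CH:7]=[CH2:4]>>CC[C:6]1=[CH:7][CH2:4][CH2:9][C@@H:5]2COC[C@H:1]21`, how long are its two new bonds at the transition state, and how far have they come there?

The forecaster reasoned that the four-carbon chain from C4 through C7 and C6 to C1 would serve as the diene and that the terminal alkene C5-C9 would serve as the dienophile. As drawn, from left to right, this step is an intramolecular Diels-Alder reaction. The ethyl group stands on C6, and a tether of a methylene, an ether oxygen and a second methylene links C1 to C5. Two bonds form, C1-C5 and C4-C9. C6-C7 rises to a double bond, while C1-C6, C7-C4 and C5-C9 each drop to a single bond. The product holds a six-membered carbon ring fused to a five-membered ring that contains the oxygen.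

The forecaster reasoned that the dienophile carried no activating group, so that orbital matching would be weak. It expected the tether to help the closure yet also to cost energy in bending a short chain. The forecaster argued that the extended lowest conformer of the reactant would add a further penalty. The forecaster concluded that these points would fix its estimate of the barrier.

The forecaster reasoned that the ethyl group would enlarge the orbital coefficient on C1. It thought that the tether would bring C1 and C5 together first, since that bond would close the smaller ring. The forecaster expected C1-C5 to be shorter than C4-C9 at the transition state. The forecaster concluded that bond formation would stand roughly midway between reactant and product, so that the transition state would be central.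

The height of the climb comes first. For the energies, unless something else is named, an energy here is an electronic energy at ωB97M-V/def2-TZVP on geometries from B3LYP-D3(BJ)/def2-SVP in the gas phase and a barrier is counted from the reactant at its lowest located minimum. Keeping the structures of the saddle point and of the minima on both sides as B3LYP-D3(BJ)/def2-SVP gave them, the barrier in electronic energy above the reactant at its lowest located minimum in the gas phase is 22.1 kcal/mol at B3LYP-D3(BJ)/def2-SVP, 23.9 kcal/mol at B3LYP-D3(BJ)/def2-TZVP, 26.4 kcal/mol at M06-2X/def2-TZVP, 20.7 kcal/mol at PBE0-D3(BJ)/def2-TZVP and 26.5 kcal/mol at ωB97M-V/def2-TZVP. The blind forecast of 28.0 kcal/mol for the barrier in electronic energy above the reactant at its lowest located minimum at ωB97M-V/def2-TZVP//B3LYP-D3(BJ)/def2-SVP in the gas phase lies 1.5 kcal/mol over the calculated value and counts as a hit. The product closes the path, with a reaction energy of -38.4 kcal/mol between the reactant and the product, each at its lowest located minimum, in electronic energy at ωB97M-V/def2-TZVP//B3LYP-D3(BJ)/def2-SVP in the gas phase.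

The geometry of the saddle point comes next. The optimised structure has a C1-C5 distance of 2.20 Å at the transition state. The forecast of 2.15 Å for C1-C5 is 0.05 Å shorter than the calculated value and counts as a hit. The other new bond shows a C4-C9 distance of 2.33 Å. The forecast of 2.30 Å for C4-C9 is 0.03 Å shorter than the calculated value and counts as a hit. Side by side, C4-C9 at the transition state, 2.33 Å, is longer than C1-C5, 2.20 Å. The path ends with a C1-C5 distance of 1.53 Å at the product end of the path and a C4-C9 distance of 1.54 Å.

For the electron distribution at the saddle point, the charges are IAO charges and the bond orders are of Wiberg's kind, in the IAO basis, at B3LYP-D3(BJ)/def2-SVP. The bond order of C1-C5 at the transition state, 0.34, and that of C4-C9, 0.34, are about the same. The four-carbon chain shows a bond order of 1.33 for C6-C7 at the transition state, a bond order of 1.45 for C1-C6 and a bond order of 1.55 for C7-C4. The alkene unit shows a bond order of 1.54 for C5-C9. On C1 the path runs from a charge of -0.17 e on C1 at the reactant end of the path to a charge of -0.13 e on C1 at the transition state. On C4 it runs from a charge of -0.29 e on C4 at the reactant end of the path to a charge of -0.26 e on C4 at the transition state.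

The two forming bonds have made 34% of their change in bond order on average, with a synchronicity of 1.00 at the transition state. The path runs in one stage, and along the path C4-C9 and C1-C5 change together. Concerning the look of the saddle point, the blind forecast that the transition state would be central does not hold: the transition state is early.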